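We write the step on the board, `CC/[C:4](=[CH:5]\CCC[CH:7]=[CH2:6])[CH:3]=[CH2:9]>>CC[C:4]1=[CH:3][CH2:9][CH2:6][C@@H:7]2CCC[C@H:5]21`, and go straight to the forecaster's first thought on seeing it. The forecaster pictured a conjugated unit running from C9 through C3 and C4 to C5, with a terminal alkene at C7 and C6 hanging off C5 by a three-carbon chain. As drawn, from left to right, this step is an intramolecular Diels-Alder reaction.

Let us read the drawing before anything else. C4 carries the ethyl group, C5 carries the chain of three methylene groups, and that chain ends at C7. Two bonds form: C5-C7 and C9-C6. C4-C3 rises to a double bond. C5-C4 drops to a single bond, C3-C9 drops to a single bond, and C7-C6 drops to a single bond. The product as drawn has a five-membered ring fused to a six-membered ring, and the ethyl group stands on the double bond of the six-membered ring.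

Now we follow the forecaster from those structures toward a barrier. The forecaster reasoned that the conjugated unit bore only alkyl groups and the alkene bore no activating group. It concluded that nothing polar should speed the reaction, so the barrier should be that of plain hydrocarbons. The forecaster argued that the tether should bring the barrier down a little by holding the partners in reach. It also argued that folding a three-carbon chain into a ring should push the barrier up a little. The forecaster inferred its barrier figure from these points.

Then come the two bonds. The forecaster reasoned that the short tether should keep them from forming evenly. The forecaster expected C5-C7 to be the shorter bond at the saddle point because the chain would hold it close. The forecaster expected C9-C6 to be the longer one. The forecaster pictured both bonds as partly formed and the conjugated unit as still nearly intact. It concluded that the transition state should be central on the path.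

With that on the left of the board, we turn to the calculation. We fix one convention here: unless the sentence names something else, read every energy as electronic energy at ωB97M-V/def2-TZVP on geometries from B3LYP-D3(BJ)/def2-SVP in the gas phase and every barrier as measured from the minimum at the reactant end of the path. The path has a single stage, and the saddle point carries a single imaginary frequency of 505i cm-1. How high is the climb to it? The calculation gives a 24.9 kcal/mol barrier at ωB97M-V/def2-TZVP//B3LYP-D3(BJ)/def2-SVP in the gas phase, in electronic energy, above the minimum at the reactant end of the path. The blind forecast of 27.0 kcal/mol for the barrier in electronic energy above the minimum at the reactant end of the path at ωB97M-V/def2-TZVP//B3LYP-D3(BJ)/def2-SVP in the gas phase lies 2.1 kcal/mol over the calculated value. The whole step comes with a reaction energy of -38.9 kcal/mol at ωB97M-V/def2-TZVP//B3LYP-D3(BJ)/def2-SVP in the gas phase, in electronic energy, between the minima at the two ends of the path.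

Let us look at the geometry of that saddle point. It is the trans one: the two rings meet at C5-C7, and the two atoms on its carbons that lie in neither ring stand on opposite sides of that bond. The optimised structure has C5-C7 measuring 2.23 Å at the transition state, set against C5-C7 measuring 1.53 Å at the product end of the path. The blind forecast of 2.18 Å for C5-C7 at the transition state is 0.05 Å shorter than the calculated value and counts as a hit. For the second new bond we read C9-C6 measuring 2.25 Å, set against C9-C6 measuring 1.54 Å at the product end of the path. The blind forecast of 2.38 Å for C9-C6 at the transition state is 0.13 Å longer than the calculated value and counts as a hit. Side by side, C5-C7 at the transition state, 2.23 Å, and C9-C6, 2.25 Å, are about the same.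

How far have the electrons moved by this point? We need one more convention: bond orders are Wiberg bond orders in the IAO basis and charges are IAO charges, at B3LYP-D3(BJ)/def2-SVP. Inside the conjugated unit the saddle point has a C4-C3 bond order of 1.35 at the transition state and a C5-C4 bond order of 1.46. Next come a C3-C9 bond order of 1.52 and a C7-C6 bond order of 1.52. We can also write the charges in pairs, atom by atom. The calculation has C5 with a charge of -0.14 e at the reactant end of the path and C5 with a charge of -0.11 e at the transition state. Its partner shows C7 with a charge of -0.11 e at the reactant end of the path and C7 with a charge of -0.12 e at the transition state. At the other new bond we find C9 with a charge of -0.29 e at the reactant end of the path and C9 with a charge of -0.26 e at the transition state, and then C6 with a charge of -0.31 e at the reactant end of the path and C6 with a charge of -0.29 e at the transition state.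

That leaves the new bonds themselves, and where the saddle point stands on the path. C5-C7 stands at 35% of its change in bond order, and C9-C6 stands at 38% of its change in bond order. C9-C6 and C5-C7 are about equally far along at the transition state. The two forming bonds have made 36% of their change in bond order on average at the transition state. The blind forecast that the transition state would be central does not hold: the transition state is early.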